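Two groups stand on the benzene ring of the reactant in `Clc1cc[c:1]([N+:3]#[C-:9])cc1>>Clc1cc[c:1]([C:9]#[N:3])cc1`: an isocyano group on C1 and a chlorine atom on the ring carbon para to C1. The step drawn here, read from left to right, is a rearrangement of an isocyanide to a nitrile.

In the reactant, the ring carbon C1 carries the nitrogen atom N3, and N3 carries the carbon atom C9. N3 and C9 are joined by a triple bond. N3 bears a formal positive charge and C9 a formal negative charge. N3 has two neighbours, C1 and C9, while C9 is bonded to N3 alone and carries no substituent of its own. On either side of C1 stands a ring carbon bearing one hydrogen atom. The next two ring carbons also bear one hydrogen atom each, and the remaining ring carbon bears the chlorine atom. The six-membered ring is all carbon and carries four hydrogen atoms.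

Reactant and product are isomers: each holds seven carbon atoms, four hydrogen atoms, one nitrogen atom and one chlorine atom. Two bonds change between the labelled atoms. The C1-C9 bond forms and the C1-N3 bond breaks. N3 and C9 are bonded to each other on both sides of the arrow, by a triple bond as drawn. The chlorine atom and the ring hydrogens stand in the product where they stood in the reactant.

New in the product is the carbon-carbon bond at C1: C1 now bears C9, C9 now bears C1 and N3, and N3 is the terminal atom of the cyano group. In the product, N3 and C9 carry no formal charge. The two drawings fix the ends of the step and leave the path between them open.

B3LYP-D3(BJ)/def2-SVP for energies, geometries and harmonic frequencies alike, an ideal gas at 298.15 K and 1 atm; in this class one molecule passes through the saddle point, and barriers count from the reactant at its lowest located minimum. From electronic to Gibbs free energy a barrier adds three changes: zero-point energy, thermal enthalpy, and entropy times minus the temperature. 42.0 kcal/mol in electronic energy, 40.2 kcal/mol in free energy: a correction of -1.8 kcal/mol. By itself the entropy term is -0.1 kcal/mol: on one molecule's way to the saddle point, translation and nearly all rotation stay as they were. In the 192 reactions counted for this class the median correction is -1.5 kcal/mol, four in five from -1.9 kcal/mol to -1.3 kcal/mol; here it lies inside that range. What to try on a further reaction of the class: take off 1.5 kcal/mol, allow a margin of 0.4 kcal/mol; at least four cases in five stayed inside that. Here: 40.5 kcal/mol with the median correction, 40.2 kcal/mol by the calculation: 0.3 kcal/mol apart, inside the margin.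

How often such an estimate holds was counted on some computed cases of the class; for further cases it may hold less often.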